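I start from the drawing: `CC(C)C[C:5]1=[C:7](C)[CH2:3][C:2](=[O:9])[CH2:8]1>>CC(C)C[C:5]([C:7](C)=[CH2:3])=[CH2:8].[C-:2]#[O+:9]`. Two bonds have to break, C8-C2 and C3-C2. No pair of separate atoms gets joined. What has to be made is bond order. C8-C5 rises to a double bond. C7-C3 rises to a double bond. C5-C7 drops to a single bond. C2-O9 is drawn double on the left and triple on the right. The ring on the left has five atoms. C5 carries the branched alkyl chain and C7 a methyl group, and neither group is touched. C2 and O9 leave as one small molecule, and the rest stays as an open chain of four carbons with two double bonds.

The step drawn here, read from left to right, is a cheletropic loss of carbon monoxide from a cyclic ketone to a diene.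

The saddle point and the minima on both sides were optimised at B3LYP-D3(BJ)/def2-SVP. Every other level is a single point on those geometries. I have three questions. How high is the barrier at the geometry's own level? What do the other levels give for this same saddle point? And what does each level give for the two sides of the reaction?

I fix the convention now: unless something else is named, an energy here is an electronic energy at B3LYP-D3(BJ)/def2-SVP in the gas phase, and a barrier is counted from the reactant at its lowest located minimum. The calculation gives a barrier of 56.6 kcal/mol in electronic energy above the reactant at its lowest located minimum at B3LYP-D3(BJ)/def2-SVP in the gas phase.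

I stay with the same basis set and take the dispersion term away, which leaves a barrier of 57.9 kcal/mol in electronic energy above the reactant at its lowest located minimum at B3LYP/def2-SVP//B3LYP-D3(BJ)/def2-SVP in the gas phase. Now I change functional and write down a barrier of 56.2 kcal/mol in electronic energy above the reactant at its lowest located minimum at M06-2X/6-311+G(d,p)//B3LYP-D3(BJ)/def2-SVP in the gas phase. I keep that functional, change the basis set and get a barrier of 56.3 kcal/mol in electronic energy above the reactant at its lowest located minimum at M06-2X/def2-TZVP//B3LYP-D3(BJ)/def2-SVP in the gas phase. The last functional brings a barrier of 61.7 kcal/mol in electronic energy above the reactant at its lowest located minimum at ωB97X-D/6-311+G(d,p)//B3LYP-D3(BJ)/def2-SVP in the gas phase.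

Now the two sides of the reaction, in the same sequence of levels. I begin with a reaction energy in electronic energy between the separate, relaxed molecules of the two sides at B3LYP-D3(BJ)/def2-SVP in the gas phase that comes to 32.5 kcal/mol. Next I note a reaction energy in electronic energy between the separate, relaxed molecules of the two sides at B3LYP/def2-SVP//B3LYP-D3(BJ)/def2-SVP in the gas phase that comes to 29.7 kcal/mol. Then I have a reaction energy in electronic energy between the separate, relaxed molecules of the two sides at M06-2X/6-311+G(d,p)//B3LYP-D3(BJ)/def2-SVP in the gas phase that comes to 26.1 kcal/mol. Beside it I set a reaction energy in electronic energy between the separate, relaxed molecules of the two sides at M06-2X/def2-TZVP//B3LYP-D3(BJ)/def2-SVP in the gas phase that comes to 25.3 kcal/mol. I close this list with a reaction energy in electronic energy between the separate, relaxed molecules of the two sides at ωB97X-D/6-311+G(d,p)//B3LYP-D3(BJ)/def2-SVP in the gas phase that comes to 31.6 kcal/mol.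

Now I hold each barrier against the geometry's own level, and I start with the dispersion term. At B3LYP-D3(BJ)/def2-SVP, in electronic energy, the D3(BJ) dispersion term lowers the barrier, counted from the reactant at its lowest located minimum, by 1.3 kcal/mol. I turn to the other functionals. Going from B3LYP-D3(BJ)/def2-SVP to M06-2X/6-311+G(d,p)//B3LYP-D3(BJ)/def2-SVP, in electronic energy in the gas phase, moves the barrier, counted from the reactant at its lowest located minimum, by 0.5 kcal/mol, which counts as about the same. With the second basis set, going from B3LYP-D3(BJ)/def2-SVP to M06-2X/def2-TZVP//B3LYP-D3(BJ)/def2-SVP, in electronic energy in the gas phase, moves the barrier, counted from the reactant at its lowest located minimum, by 0.3 kcal/mol, which counts as about the same. One level remains. Going from B3LYP-D3(BJ)/def2-SVP to ωB97X-D/6-311+G(d,p)//B3LYP-D3(BJ)/def2-SVP, in electronic energy in the gas phase, raises the barrier, counted from the reactant at its lowest located minimum, by 5.1 kcal/mol.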